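Bonds to make in `C/[N:7]=[N+:3](\C)[N-:9]c1cccc(Cl)c1.Cl[C:8]#[CH:4]>>C[N:7]1[N:3](C)[N:9](c2cccc(Cl)c2)[C:8](Cl)=[CH:4]1`: N7-C4 and N9-C8. Multiple bonds that give way: N7-N3 and C4-C8. As drawn, from left to right, this step is a 1,3-dipolar cycloaddition of an azimine to an alkyne.

Now the partners, atom by atom. The azimine is a chain of three nitrogens, N7, N3 and N9, and each of them carries one group. N7 sits at one end with a methyl group and is drawn with a double bond to N3. N3 is the central atom: it has a second methyl group and the formal positive charge. N9 sits at the other end with the formal negative charge and an aryl group, a phenyl ring with a chlorine meta to N9. The formal charges cancel, so the molecule is neutral overall. The alkyne is chloroacetylene, two carbons joined by the triple bond: C8 bears the chlorine and C4 bears the hydrogen.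

The labels fix the pairing. The methyl-bearing end N7 meets C4, the carbon with the hydrogen, and the aryl-bearing end N9 meets C8, the carbon with the chlorine. N3 takes no new bond to carbon. N7-C4 forms, N9-C8 forms, N7-N3 drops to a single bond, and C4-C8 drops to a double bond. At the saddle point the reacting atoms form a ring of five atoms. The product `C[N:7]1[CH:4]=[C:8](Cl)[N:9](c2cccc(Cl)c2)[N:3]1C` is a five-membered ring of three nitrogens in a row and two carbons, with no formal charges; C4 now bears N7 and its hydrogen, C8 bears N9 and its chlorine, and a double bond joins the two carbons.

Barriers from the separated molecules, in electronic energy, in the gas phase, on geometries optimised at B3LYP-D3(BJ)/def2-SVP. From B3LYP-D3(BJ)/def2-SVP to ωB97M-V/def2-TZVP this step's barrier goes from 8.8 kcal/mol to 13.2 kcal/mol: by +4.4 kcal/mol. That move has a median of +6.0 kcal/mol in its class (255 steps computed alike) and runs from +3.8 kcal/mol to +7.3 kcal/mol in eight of ten: this step lies inside that span. Add the class's median to a barrier at B3LYP-D3(BJ)/def2-SVP: in eight of ten or more of these steps the sum lay within 2.2 kcal/mol of the barrier at ωB97M-V/def2-TZVP; on a next step of the class allow for as much. Held against this step: the sum, 14.8 kcal/mol, lies 1.6 kcal/mol from the barrier at ωB97M-V/def2-TZVP, 13.2 kcal/mol: inside the allowance.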